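How high is the barrier to turning the amide group of this compound? The answer starts from the drawing:

`N1([C@H]2C[C@H:4]([N:5]([C:1](=[O:6])[CH:2]3CC3)[CH2:3]2)C1)c1c(cnc(n1)-c1cn(nc1)C)C#N`

A pyrazole ring with a methyl group on one nitrogen hangs on a pyrimidine ring, which also carries a nitrile group. The pyrimidine bonds to one nitrogen of a bridged bicycle. The other nitrogen of that bicycle, N5, is bonded to the bridgehead C4, to the methylene C3 and to the carbonyl carbon C1. C1 holds O6 and C2, a carbon of the cyclopropyl ring. The moving part is C1-N5. What happens here is a turn about the bond from carbon to nitrogen of a tertiary amide. The cage stays intact throughout, and start and end are drawn alike. The origin of both energies and geometries is the neural network potential OrbMol v2.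

The forecaster took an ordinary tertiary amide as the reference, since rotation had to break the donation of the nitrogen lone pair into the carbonyl. The bicycle squeezed the angles at N5, which left the nitrogen already slightly pyramidal and its conjugation weaker than in an open amide, and the cyclopropyl ring competed with the nitrogen by donating into the carbonyl, so both corrections lowered the barrier. The pull of the electron-poor cyanopyrimidine through the cage was judged nearly neutral, as it made N5 a poorer donor while leaving the carbonyl side no less demanding. Sterics were thought to matter only modestly: C4 lay beside O6 at the start while the cyclopropyl group faced the less crowded C3, and the swap was taken to leave the end slightly higher or about equal. At the saddle the forecaster pictured the nitrogen fully pyramidalized, which the cage readily allowed, with its lone pair turned away from the carbonyl and the axis stretched to a single-bond value. In the gas phase nothing stabilized the polar ground state, and the forecaster weighed that in before settling on a figure.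

Numbers mean gas-phase electronic energy, counted from the starting minimum, where nothing else is named. The calculation yields a barrier of 16.4 kcal/mol in electronic energy. The path began from one initial conformer. The guess of 15.0 kcal/mol for the barrier in electronic energy was 1.4 kcal/mol too low. It also gives a free energy barrier of 16.4 kcal/mol at 298 K (Grimme's treatment of low modes), alongside a barrier of 15.4 kcal/mol in electronic energy for the way back. The potential was fitted to ωB97M-V in def2-TZVPD. The step ends 1.0 kcal/mol above its start in electronic energy. In free energy at 298 K, the end minus the start is 0.8 kcal/mol. C4 and C3 trade places: C4 is on the side of O6 in the starting form, C3 in the final form. Just one of the two paths over the top was calculated. The torsion O6-C1-N5-C3 runs from about -160° in the starting form to 60° at the top of the barrier and to about 15° in the final form. The torsion angle O6-C1-N5-C4 reads -57° at the top of the barrier, against about -5° in the starting form and about 165° in the final form. At the top of the barrier C4 and C3 straddle the carbonyl plane and lean toward O6. The total of the bond angles around N5 reads about 330° at the top of the barrier, against 355° in the starting form and 355° in the final form. C1-O6 goes from 1.22 Å in the starting form to 1.21 Å at the top of the barrier and to 1.22 Å in the final form. In the starting form C1-C2 is 1.49 Å, at the top of the barrier 1.48 Å, in the final form 1.49 Å. In the starting form C1-N5 is 1.36 Å, at the top of the barrier 1.44 Å, in the final form 1.36 Å. For the axis at the saddle point the forecast stood at 1.45 Å, 0.01 Å too long.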